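Which bonds change in the step `C[N+:1](C)(C)[N-:9][C:8](=[O:7])[c:3]1cccc(Cl)c1>>C[N:1](C)C.Clc1ccc[c:3]([N:9]=[C:8]=[O:7])c1`, and how does its barrier stand within its class?

As drawn, the reactant has three methyl groups on N1, which carries a formal positive charge, and N1 is bonded to N9, which carries a formal negative charge. N9 is bonded to the carbonyl carbon C8, whose oxygen is O7, and C8 is bonded to C3 of a benzene ring. A chlorine stands on that ring, meta to C3.

As drawn, from left to right, this step is a Curtius-type rearrangement of an N-acyl aminimide, the carbon group passing from the acyl carbon to nitrogen as the tertiary amine leaves.

The N9-N1 bond breaks, and N1 leaves as trimethylamine, a neutral molecule. C3-C8 breaks and C3-N9 forms, which puts the ring on N9 in the place it held on C8. C8-N9 rises to a double bond. The other product is an aryl isocyanate: N9 has C3 and C8 as its two neighbours, C8 has N9 and O7 as its two neighbours and a double bond to each, and the formal charges of the reactant are gone.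

Every structure stays as optimised in the gas phase; a solvent model changes the energy alone; every barrier is taken from the reactant at its lowest located minimum; every barrier here is an electronic energy at B3LYP-D3(BJ)/def2-SVP. From the gas phase to a conductor-like polarizable continuum model of toluene this step's barrier goes from 36.1 kcal/mol to 38.5 kcal/mol; that makes a shift of +2.4 kcal/mol. Looking at all 33 counted steps of this class, the shift of the barrier has +2.9 kcal/mol as its median and +2.3 kcal/mol to +3.2 kcal/mol as the span of eight in ten; this step belongs to those counted and lies within that span. When a further step of the class is taken up, to get the barrier in the conductor-like model of toluene, add 2.9 kcal/mol to the one in the gas phase; the margin on that is 0.6 kcal/mol (so far does the span reach from its median); what the margin covers is the shift's spread among the counted steps, not a model's error. On the present step 36.1 kcal/mol plus 2.9 kcal/mol comes out at 39.0 kcal/mol, beside 38.5 kcal/mol computed in the conductor-like model of toluene, so that 0.5 kcal/mol lies between the two, inside the margin; the barrier in the gas phase, left as it is, lies 2.4 kcal/mol from the value computed in the conductor-like model of toluene.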